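Question: for the addition of `CC(C)=[N+]=[N-]` to `C/C=C/SC`, which number is meant by the barrier, and how does it depend on the kind of energy and on the starting point of the count?

Read the structures as drawn. In `C[C:9](C)=[N+:3]=[N-:2]` the carbon C9 carries two methyl groups and is joined to N3, which is joined to the terminal N2. In `CS/[CH:5]=[CH:1]/C` the alkene carbon C5 bears the methylthio group and C1 bears a methyl group. The product `CS[C@@H:5]1[N:2]=[N:3][C:9](C)(C)[C@H:1]1C` is a five-membered ring. C9-C1 forms and N2-C5 forms, while C9-N3 drops to a single bond and C1-C5 drops to a single bond. How high is the saddle point, and against what is it counted?

An energy needs a convention: the level is ωB97M-V/def2-TZVP//B3LYP-D3(BJ)/def2-SVP in the gas phase and the energies are given in electronic energy, unless something else is named; a barrier is counted from the separated molecules. On that footing the calculation finds a barrier in electronic energy above the separated molecules at ωB97M-V/def2-TZVP//B3LYP-D3(BJ)/def2-SVP in the gas phase that comes to 13.1 kcal/mol.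

Now the kind of energy is varied, while the geometry stays as it is. With vibrations at rest included, going from electronic energy to electronic energy with zero-point energy at B3LYP-D3(BJ)/def2-SVP in the gas phase raises the barrier, counted from the separated molecules, by 1.7 kcal/mol. For the thermal correction, going from electronic energy to enthalpy at B3LYP-D3(BJ)/def2-SVP in the gas phase moves the barrier, counted from the separated molecules, by 0.7 kcal/mol, which counts as about the same. What comes next?

The free energy of activation is the difference in free energy between the transition state and the chosen starting point, and it is the quantity that enters the rate constant.

For this step the computed result is a barrier in free energy (harmonic, 1 atm) above the separated molecules at ωB97M-V/def2-TZVP//B3LYP-D3(BJ)/def2-SVP in the gas phase that comes to 28.1 kcal/mol. What does the treatment of the low modes do to it? The answer is a barrier in free energy (low modes after Grimme, 1 atm) above the separated molecules at ωB97M-V/def2-TZVP//B3LYP-D3(BJ)/def2-SVP in the gas phase that comes to 28.4 kcal/mol. What does the standard state do? With the harmonic treatment kept, the saddle point shows a barrier in free energy (harmonic, 1 M) above the separated molecules at ωB97M-V/def2-TZVP//B3LYP-D3(BJ)/def2-SVP in the gas phase that comes to 26.2 kcal/mol.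

Next comes the starting point of the count. The two partners form a complex on the way to the saddle point, and that complex is a zero of its own. Counted from it, the optimised structures yield a barrier in electronic energy above the complex of the two partners at ωB97M-V/def2-TZVP//B3LYP-D3(BJ)/def2-SVP in the gas phase that comes to 18.2 kcal/mol. In free energy the same zero leads to a barrier in free energy (harmonic, 1 M) above the complex of the two partners at ωB97M-V/def2-TZVP//B3LYP-D3(BJ)/def2-SVP in the gas phase that comes to 22.3 kcal/mol. How far apart do the two zeros lie at the level of the geometries? There, counted from the complex of the two partners the barrier in electronic energy at B3LYP-D3(BJ)/def2-SVP in the gas phase is 7.5 kcal/mol higher than counted from the separated molecules. The depth of the complex is no sharp number here: in a double-zeta basis close partners borrow each other's basis functions, and that lowers both the complex and the transition state by a few kcal/mol against the separated molecules.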